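What barrier and what reaction energy does the step `CC(C)C[C:2]#[C:8][CH2:6][O:1][S:7]C(C)C>>CC(C)C[C:2](=[C:8]=[CH2:6])[S@@:7](C(C)C)=[O:1]` have at each level of theory applied to one set of optimised structures?

C2-S7 forms and C6-O1 breaks. C8-C6 rises to a double bond, and O1-S7 rises to a double bond. C2-C8 is drawn triple in the reactant and double in the product. C2 carries the isobutyl group on both sides and S7 carries the isopropyl group on both sides, so the sulfur atom ends up on C2, while O1 stays on S7 and leaves C6. The step drawn here, read from left to right, is a [2,3]-sigmatropic rearrangement of a propargylic sulfenate to an allenyl sulfoxide. At the saddle point the reacting atoms C2, C8, C6, O1 and S7 form a ring of five atoms. The saddle point and the minima on both sides were optimised at B3LYP-D3(BJ)/def2-SVP, in gas phase.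

How high is the climb from the reactant, and how much energy separates reactant and product? How far do these two numbers differ when the energies on those structures are taken at other levels?

Unless something else is named, barriers are counted from the reactant at its lowest located minimum and given in electronic energy, in the gas phase, at B3LYP-D3(BJ)/def2-SVP. The optimisation level itself comes to a barrier of 23.4 kcal/mol in electronic energy above the reactant at its lowest located minimum at B3LYP-D3(BJ)/def2-SVP in the gas phase. Next to it stands a 4.8 kcal/mol reaction energy in electronic energy between the reactant and the product, each at its lowest located minimum at B3LYP-D3(BJ)/def2-SVP in the gas phase.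

The first variation keeps the basis set of the optimisation and changes the functional. What barrier does it give? Here the calculation arrives at a barrier of 25.9 kcal/mol in electronic energy above the reactant at its lowest located minimum at B3LYP/def2-SVP//B3LYP-D3(BJ)/def2-SVP in the gas phase. Beside it comes a 7.4 kcal/mol reaction energy in electronic energy between the reactant and the product, each at its lowest located minimum at B3LYP/def2-SVP//B3LYP-D3(BJ)/def2-SVP in the gas phase. In electronic energy in the gas phase, the change from B3LYP-D3(BJ)/def2-SVP to B3LYP/def2-SVP//B3LYP-D3(BJ)/def2-SVP raises the barrier, counted from the reactant at its lowest located minimum, by 2.5 kcal/mol.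

The next level returns to the functional of the optimisation and changes the basis set. How far does the barrier differ there? The step now has a barrier of 21.9 kcal/mol in electronic energy above the reactant at its lowest located minimum at B3LYP-D3(BJ)/6-31G(d)//B3LYP-D3(BJ)/def2-SVP in the gas phase. Reactant and product stand at a 2.8 kcal/mol reaction energy in electronic energy between the reactant and the product, each at its lowest located minimum at B3LYP-D3(BJ)/6-31G(d)//B3LYP-D3(BJ)/def2-SVP in the gas phase. In electronic energy in the gas phase, the change from B3LYP-D3(BJ)/def2-SVP to B3LYP-D3(BJ)/6-31G(d)//B3LYP-D3(BJ)/def2-SVP lowers the barrier, counted from the reactant at its lowest located minimum, by 1.5 kcal/mol.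

Now the basis set stays and the functional changes once more. Which barrier comes out? This time the saddle point lies at a barrier of 30.7 kcal/mol in electronic energy above the reactant at its lowest located minimum at M06-2X/6-31G(d)//B3LYP-D3(BJ)/def2-SVP in the gas phase. With it goes a 9.2 kcal/mol reaction energy in electronic energy between the reactant and the product, each at its lowest located minimum at M06-2X/6-31G(d)//B3LYP-D3(BJ)/def2-SVP in the gas phase. In electronic energy in the gas phase, the change from B3LYP-D3(BJ)/def2-SVP to M06-2X/6-31G(d)//B3LYP-D3(BJ)/def2-SVP raises the barrier, counted from the reactant at its lowest located minimum, by 7.3 kcal/mol.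

The remaining level changes both the functional and the basis set. What do barrier and reaction energy come to there? The step has a barrier of 24.9 kcal/mol in electronic energy above the reactant at its lowest located minimum at ωB97X-D/def2-TZVP//B3LYP-D3(BJ)/def2-SVP in the gas phase. It also has a -2.4 kcal/mol reaction energy in electronic energy between the reactant and the product, each at its lowest located minimum at ωB97X-D/def2-TZVP//B3LYP-D3(BJ)/def2-SVP in the gas phase. In electronic energy in the gas phase, the change from B3LYP-D3(BJ)/def2-SVP to ωB97X-D/def2-TZVP//B3LYP-D3(BJ)/def2-SVP raises the barrier, counted from the reactant at its lowest located minimum, by 1.5 kcal/mol.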